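`c1ccc([N-:3][N+:4]#[CH:1])cc1.C[C:2]#[CH:5]>>C[c:2]1[n:3](-c2ccccc2)[n:4][cH:1][cH:5]1`

`c1ccc([N-:3][N+:4]#[CH:1])cc1.CCO[C:2]#[CH:5]>>CCO[c:2]1[n:3](-c2ccccc2)[n:4][cH:1][cH:5]1`

One class holds both reactions shown: taken from left to right as drawn, either one is a 1,3-dipolar cycloaddition of a nitrile imine to an alkyne.

The single change between the two reactions is the group on C2: the methyl member carries a methyl group there, and the ethoxy member carries an ethoxy group, bonded to C2 through its oxygen. The left-hand side of each reaction holds two molecules. One is the nitrile imine, an open chain of C1, N4 and N3, with a hydrogen on C1, a phenyl ring on N3, a formal negative charge on N3 and a formal positive charge on N4. The other is a terminal alkyne with a hydrogen on C5. The right-hand side holds one molecule, a pyrazole whose five-membered ring runs through C2, N3, N4, C1 and C5. Two bonds form in both reactions: C1-C5 and N3-C2. The triple bonds C1-N4 and C5-C2 of the left-hand side are absent from the right-hand side, where these atom pairs are ring bonds, and the two formal charges are absent as well. On both sides the changed group stands directly on C2, an atom whose bonds change: on the left-hand side a carbon of the triple bond, on the right-hand side a ring carbon bonded to N3.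

Structures are not part of the comparison: reactants and products are those optimised at B3LYP-D3(BJ)/def2-SVP for both levels; two reaction energies within 1.0 kcal/mol of each other are too close to call; otherwise the more negative one is named as the lower; gas phase and electronic energy are common to the four reaction energies; one definition serves both members: right-hand side less left-hand side, taken between the separate, relaxed molecules of the two sides.

The reaction energies at B3LYP-D3(BJ)/def2-SVP are -106.1 kcal/mol (the methyl member) and -114.6 kcal/mol (the ethoxy member): the ethoxy member is lower in reaction energy by 8.5 kcal/mol.

The methyl member's reaction energy at B3LYP-D3(BJ)/def2-TZVP amounts to -98.7 kcal/mol, the ethoxy member's to -106.6 kcal/mol: the ethoxy member is lower in reaction energy by 7.9 kcal/mol.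

The ethoxy member's reaction energy less the methyl member's equals the energy of an exchange on paper, in which the ethoxy member's reaction runs forwards and the methyl member's backwards.

Putting B3LYP-D3(BJ)/def2-TZVP in place of B3LYP-D3(BJ)/def2-SVP shifts the methyl member's reaction energy by +7.4 kcal/mol and the ethoxy member's by +8.0 kcal/mol; the difference was -8.5 kcal/mol and becomes -7.9 kcal/mol: a change of 0.6 kcal/mol.

Within the class (190 counted pairs from 199 reactions), a pair's difference changes by a median of 0.5 kcal/mol, against 8.5 kcal/mol for a reaction energy alone, both as sizes; in eight pairs out of ten the change is 0.8 kcal/mol or less; a lower member is named at B3LYP-D3(BJ)/def2-SVP in 136 pairs; at B3LYP-D3(BJ)/def2-TZVP that member stays lower in 128, gives way in none, and the call is too close in 8; the pairs counted for the class include this pair.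

Given a further pair from this class, the difference at B3LYP-D3(BJ)/def2-TZVP can be put equal to the one at B3LYP-D3(BJ)/def2-SVP, a rule that is off by 0.8 kcal/mol or less eight times out of ten; the ranking is kept in 128 of 136 ranked pairs; for a single reaction energy the median shift is 8.5 kcal/mol: at least twice a difference's 0.5 kcal/mol; what is measured is the change of level, not the error of either level.

In this pair the difference changes by 0.6 kcal/mol, within the rule's 0.8 kcal/mol; and the ethoxy member keeps the lower reaction energy from B3LYP-D3(BJ)/def2-SVP to B3LYP-D3(BJ)/def2-TZVP.

How often such an estimate holds was counted on some computed cases of the class; for further cases it may hold less often.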